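`CO/[C:4](=[CH:2]/[CH:3]=[N:9]/C)[CH3:6]>>CO[C:4](/[CH:2]=[CH:3]\[NH:9]C)=[CH2:6]`

`C/[N:9]=[CH:3]/[CH:2]=[C:4](/c1cccc([N+](=O)[O-])c1)[CH3:6]>>C[NH:9]/[CH:3]=[CH:2]\[C:4](c1cccc([N+](=O)[O-])c1)=[CH2:6]`

As drawn, from left to right, either reaction is a [1,5] sigmatropic shift of hydrogen from a methyl group, cis to the imine carbon and facing the lone pair of nitrogen, to the nitrogen of a 1-azadiene, giving a dienamine.

One group on C4 is all that separates the two structures: the methoxy member carries a methoxy group there, bonded through oxygen, and the 3-nitrophenyl member carries a benzene ring, bonded through a ring carbon, with a nitro group on that ring. The rest of the molecule is common to both members. Each starting molecule is an imine joined to a carbon-carbon double bond: N9 is double-bonded to C3, C3 is singly bonded to C2, and C2 is double-bonded to C4. N9 carries a methyl group. C4 carries, beside the varied group, the methyl group whose carbon is C6, and H6 is one of the hydrogens on C6.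

The same bonds change in both members. The H6-C6 bond breaks and the H6-N9 bond forms. Along the chain, C6-C4 rises to a double bond, C4-C2 drops to a single bond, C2-C3 rises to a double bond, and C3-N9 drops to a single bond.

The varied group sits on C4. That atom is directly bonded to C6, the carbon that gives up H6, and it takes part in neither the bond that forms nor the bond that breaks. In the 3-nitrophenyl member the nitro group stands on the ring, with no reacting atom beside it. Each product is a dienamine: N9 now holds the former H6 and its methyl group, C6 is a methylene end, and the group on C4 stays in place.

Two barriers that lie 1.0 kcal/mol or less apart count as too close to call; the geometries come from B3LYP-D3(BJ)/def2-SVP for both levels; the zero of both barriers is the reactant at its lowest located minimum; the numbers compared are electronic energies in the gas phase.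

The methoxy member comes to a barrier of 26.9 kcal/mol at B3LYP/def2-SVP, the 3-nitrophenyl member to one of 24.8 kcal/mol: the 3-nitrophenyl member has the lower barrier, by 2.1 kcal/mol.

At B3LYP-D3(BJ)/def2-SVP the barrier is 25.8 kcal/mol for the methoxy member and 24.2 kcal/mol for the 3-nitrophenyl member, a gap of 1.6 kcal/mol with the 3-nitrophenyl member as the lower.

Going from B3LYP/def2-SVP to B3LYP-D3(BJ)/def2-SVP, the barrier of the methoxy member moves by -1.1 kcal/mol, that of the 3-nitrophenyl member by -0.6 kcal/mol; with its sign, as the 3-nitrophenyl member's barrier less the methoxy member's, the gap reads -2.1 kcal/mol and then -1.6 kcal/mol: a move of 0.5 kcal/mol.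

Over 163 counted pairs, made of 135 reactions of this class, barriers move by 0.6 kcal/mol in the median, gaps by 0.2 kcal/mol, each taken without its sign; in eight of ten pairs the gap moves by 0.5 kcal/mol at most; where the gap is called at B3LYP/def2-SVP, in 98 pairs, the order holds at B3LYP-D3(BJ)/def2-SVP in 89, turns in none and is too close to call in 9; the class's count takes in this pair too.

Turning to a further pair of the class, what the gap is at B3LYP/def2-SVP serves as the estimate at B3LYP-D3(BJ)/def2-SVP, and eight of ten stay within 0.5 kcal/mol of that; against a gap's 0.2 kcal/mol, a barrier's own median move is 0.6 kcal/mol: twice as much or more; how true either level is lies outside these numbers.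

This pair's gap moves by 0.5 kcal/mol, within the allowance of 0.5 kcal/mol; and the order stands: the lower barrier is the 3-nitrophenyl member's at B3LYP/def2-SVP and at B3LYP-D3(BJ)/def2-SVP.

How often such an estimate holds was counted on some computed cases of the class; for further cases it may hold less often.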